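A: Look at `C#[C:2][C@@H:4](O)[CH:9]=[O:8]>>C#[C:2][C@H:9]1[O:8][C@@H:4]1O`. On the left, C4 carries a hydroxyl group and, through C2, the ethynyl group. Bonded to C4 is the aldehyde carbon C9, with its double bond to O8.

B: And on the right?

A: C4, O8 and C9 sit in a ring of three atoms. The ethynyl group is now attached at C9, and the hydroxyl group stays on C4. So C9-C2 forms, C4-O8 forms, C4-C2 breaks, and C9-O8 drops to a single bond.

B: What shape do the reacting atoms take at the saddle point?

A: They form a ring of four atoms. The saddle point and the minima on both sides were optimised at B3LYP-D3(BJ)/def2-SVP, in the gas phase. Every other level here is a single point on those geometries.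

B: Then how high is the barrier at each level, and how far apart do the levels put it?

A: What follows is electronic energy at B3LYP-D3(BJ)/def2-SVP in the gas phase wherever nothing else is named, with each barrier counted from the minimum at the reactant end of the path. The calculation arrives at a barrier in electronic energy above the minimum at the reactant end of the path at B3LYP-D3(BJ)/def2-SVP in the gas phase that comes to 65.7 kcal/mol.

B: And the other two levels?

A: Next stands a barrier in electronic energy above the minimum at the reactant end of the path at B3LYP/def2-SVP//B3LYP-D3(BJ)/def2-SVP in the gas phase that comes to 65.7 kcal/mol. The remaining level brings a barrier in electronic energy above the minimum at the reactant end of the path at M06-2X/def2-TZVP//B3LYP-D3(BJ)/def2-SVP in the gas phase that comes to 67.2 kcal/mol.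

B: What about the reaction energies, in the same order?

A: The step comes out with a reaction energy in electronic energy between the minima at the two ends of the path at B3LYP-D3(BJ)/def2-SVP in the gas phase that comes to 12.3 kcal/mol. Next stands a reaction energy in electronic energy between the minima at the two ends of the path at B3LYP/def2-SVP//B3LYP-D3(BJ)/def2-SVP in the gas phase that comes to 11.6 kcal/mol. The remaining level brings a reaction energy in electronic energy between the minima at the two ends of the path at M06-2X/def2-TZVP//B3LYP-D3(BJ)/def2-SVP in the gas phase that comes to 9.2 kcal/mol.

B: Now the barrier shifts. What does the dispersion term do?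

A: At B3LYP-D3(BJ)/def2-SVP, in electronic energy, the D3(BJ) dispersion term moves the barrier, counted from the minimum at the reactant end of the path, by 0.1 kcal/mol, which counts as about the same.

B: And the step to the remaining level?

A: In electronic energy in the gas phase, the change from B3LYP-D3(BJ)/def2-SVP to M06-2X/def2-TZVP//B3LYP-D3(BJ)/def2-SVP raises the barrier, counted from the minimum at the reactant end of the path, by 1.5 kcal/mol.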